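In `CN(C)C(=O)[C:6](=[O:9])[CH2:8][SiH:2](C)C>>CN(C)C(=O)[C:6]([O:9][SiH:2](C)C)=[CH2:8]` the bond to be made is Si2-O9 and the bond to be broken is Si2-C8. As drawn, from left to right, this step is a 1,3-shift of a silyl group from carbon to oxygen. The reactant is an open-chain, uncharged molecule whose backbone runs from a dimethylamide group through the amide carbonyl carbon to the ketone carbon C6, then on to the methylene carbon C8 and the silicon atom Si2. The ketone and amide carbonyl groups stand on neighbouring carbons. C6 carries three substituents: O9 through a double bond, and C8 and the amide carbonyl carbon through single bonds. O9 is a terminal carbonyl oxygen, bonded to C6 alone. C8 bears two hydrogens and is bonded to C6 and Si2. Si2 bears one hydrogen and two methyl groups beside C8, which gives it four substituents. C8 and O9 share the neighbour C6, and the silyl group changes its point of attachment between these two atoms. Two further bonds, both at C6, change their order: C8-C6 rises to a double bond and C6-O9 drops to a single bond. The hydrogens on C8, the hydrogen and the two methyl groups on Si2, and the dimethylamide group stay as drawn on both sides. The product is an uncharged isomer of the reactant with a new silicon-oxygen bond: O9 now bears Si2 and C6, Si2 bears O9 in place of C8, and C8 is a terminal methylene end joined to C6 by a carbon-carbon double bond. The geometries come from B3LYP-D3(BJ)/def2-SVP; the barriers, electronic energies in the gas phase, count from the reactant at its lowest located minimum. The barrier of this step: 34.2 kcal/mol at M06-2X/def2-TZVP; 33.4 kcal/mol at ωB97M-V/def2-TZVP; the move, -0.8 kcal/mol. Its class, 118 steps computed alike, has a median of -0.6 kcal/mol for that change, with eight of ten from -0.9 kcal/mol to -0.4 kcal/mol: this step lies inside that span. What to allow for on a next step of this class computed alike: 0.3 kcal/mol around the barrier at M06-2X/def2-TZVP with the class's median added, as in eight of ten or more of these steps. This step's own sum, 33.6 kcal/mol, misses its barrier at ωB97M-V/def2-TZVP by 0.2 kcal/mol: within the allowance; with nothing added the two barriers lie 0.8 kcal/mol apart; this step is itself among the 118 steps counted.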